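In `FC(F)(F)[C@@H:3]([C:4]#[CH:6])[O:9][CH:8]=[CH2:2]` the carbon C3 carries four different neighbours: a trifluoromethyl group, a hydrogen, the alkyne carbon C4 and the ether oxygen O9. The alkyne runs from C4 to the terminal carbon C6, which bears a hydrogen. On the other side of O9 stands a vinyl group, with C8 bonded to oxygen and C2 as the methylene end. The product `FC(F)(F)[CH:3]=[C:4]=[CH:6][CH2:2][CH:8]=[O:9]` holds an aldehyde at C8 and an allene spanning C3, C4 and C6, with the trifluoromethyl group still on C3. Reading one structure against the other gives the list of changes. C2-C6 forms. O9-C3 breaks. C8-O9 rises to a double bond, and C3-C4 rises to a double bond. C2-C8 drops to a single bond. The triple bond between C4 and C6 is drawn as a double bond in the product. The six reacting atoms are O9, C3, C4, C6, C2 and C8, and at the transition state they form a ring of six atoms.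

A forecaster who saw only the structures reasoned that a cyclic shift of this kind has no intermediate, so the path should run in one continuous stage. The forecaster argued that the carbon-oxygen bond must be stretched before the remote carbons come within bonding reach, and it reasoned that this would make the activation demanding. The forecaster thought that the trifluoromethyl group on C3 would disfavour positive charge building there as oxygen leaves, and that this would push the barrier up somewhat. It reasoned also that an alkyne terminus should be a less willing partner than an alkene carbon. On the sequence, the forecaster expected the cleavage at oxygen to run ahead of the carbon-carbon bond formation. The forecaster pictured the transition state as lying midway between the two ends of the path.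

The path can now be followed from the reactant end. Two conventions apply throughout: what follows is electronic energy at B3LYP-D3(BJ)/def2-SVP in the gas phase wherever nothing else is named, with each barrier counted from the minimum at the reactant end of the path, and bond orders are Wiberg bond orders in the IAO basis. The thing to look at near the start is the distance between the two carbon termini and the state of the ether bond: at 4% of the stretch of the path in which the bonds change the electronic energy at B3LYP-D3(BJ)/def2-SVP in the gas phase is 13.3 kcal/mol above the minimum at the reactant end of the path, with C2-C6 at 2.66 Å (bond order 0.05), O9-C3 at 1.45 Å (0.89). The next question is where the top of the profile lies. The transition state comes at 43% of the stretch of the path in which the bonds change. Concerning its position, the blind forecast that the transition state would be central does not hold: judged by how far the bond changes have come, the transition state is early. The height of the profile at that place comes out as a barrier of 25.4 kcal/mol in electronic energy above the minimum at the reactant end of the path at B3LYP-D3(BJ)/def2-SVP in the gas phase. A single-point energy on the same geometry yields a barrier of 29.9 kcal/mol in electronic energy above the minimum at the reactant end of the path at ωB97M-V/def2-TZVP//B3LYP-D3(BJ)/def2-SVP in the gas phase. For the height, the blind forecast of 31.0 kcal/mol for the barrier in electronic energy above the minimum at the reactant end of the path at B3LYP-D3(BJ)/def2-SVP in the gas phase came out 5.6 kcal/mol too high. How do the two sigma bonds stand relative to each other at the top? In the calculation, at the transition state, O9-C3 and C2-C6 are about equally far along. The blind forecast that O9-C3 would change before C2-C6 along the path stays open: the calculation does not settle it. Beyond the top, what remains to inspect is the new carbon-carbon contact and the separation of oxygen from C3 close to the product end: at 96% of the stretch of the path in which the bonds change the electronic energy at B3LYP-D3(BJ)/def2-SVP in the gas phase is 6.5 kcal/mol below the minimum at the reactant end of the path, with C2-C6 at 1.56 Å (bond order 0.94), O9-C3 at 2.30 Å (0.05). As to the form of the whole profile, the blind forecast that the path would run in one stage holds: the path runs in one stage.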